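In the reaction `C/[CH:5]=[CH:1]\[CH2:9][O:3]/[CH:4]=[CH:8]/Br>>C[C@@H:5]([CH:1]=[CH2:9])[C@H:8](Br)[CH:4]=[O:3]`, the starting material is an allyl vinyl ether with one substituent at each end of its chain of reacting atoms: a methyl group on C5 and a bromine atom on C8. Along that chain, C5 is double-bonded to C1, C1 is joined to the methylene carbon C9, and C9 is bonded to the ether oxygen O3. O3 is bonded in turn to C4, which is double-bonded to C8. As drawn, the methyl group and C9 are cis across the C5-C1 double bond, while O3 and the bromine atom are trans across the C4-C8 double bond.

Comparing the two sides of the arrow identifies the changes. C8-C5 forms, joining the two substituted ends of the chain. O3-C9 breaks, so the product is no longer an ether. C4-O3 rises to a double bond, and C4 becomes the carbon of an aldehyde group. C9-C1 rises to a double bond, which gives a terminal vinyl group on C5. C8-C4 and C1-C5 each drop to a single bond. Every one of the six chain atoms takes part in exactly two of these changes, so they run round a closed loop, as in a Claisen rearrangement. The product is open-chain, with C5 and C8 as two adjacent stereocentres, each drawn with a defined configuration. C5 bears the methyl and vinyl groups, and C8 bears the bromine atom and the aldehyde group. At the saddle point the calculation finds the reacting atoms in a ring of six atoms with a chair shape.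

Each number in a solvent rests on single points at the gas-phase geometries, in electronic energy at B3LYP-D3(BJ)/def2-SVP, and is set against the gas phase; the barrier is counted from the minimum at the reactant end of the path; up to 0.5 kcal/mol counts as about the same. For this rearrangement the calculation gives a barrier of 22.8 kcal/mol in the gas phase. None of the four media moves the barrier by more than 0.5 kcal/mol: acetonitrile down 0.5 in the conductor-like model and down 0.1 in SMD, toluene down 0.3 and 0.0: all four count as about the same as in the gas phase. Charges are IAO charges. The labelled atoms are C5, C1, C9, O3, C4 and C8 as drawn: C8-C5 forms, O3-C9 breaks, C4-O3 and C9-C1 rise to double bonds, and C8-C4 and C1-C5 drop to single bonds. Signs aside, the labelled atoms bear 0.16 e more charge at the transition state than at the reactant end of the path. Take the 2,962 steps computed alike whose labelled atoms bear over 0.10 e more charge, signs aside, at the transition state: in every 100 of them acetonitrile in the conductor-like model lowers the barrier in 71, leaves it about the same in 20 and raises it in 9; this step is among the 20 with about the same barrier; in SMD acetonitrile leaves this step's barrier about the same.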